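`Cl[C:6]#[N+:3][N-:2]c1ccccc1.Br[C:7]#[CH:8]`

I have two bonds to make, C6-C7 and N2-C8, in this reaction: `Cl[C:6]#[N+:3][N-:2]c1ccccc1.Br[C:7]#[CH:8]>>Cl[c:6]1[n:3][n:2](-c2ccccc2)[cH:8][c:7]1Br`. No drawn bond breaks. I take each side in turn. Let me read the left side. In `Cl[C:6]#[N+:3][N-:2]c1ccccc1`, C6 carries the chlorine atom and stands in a triple bond to N3. N3 bears the positive charge. N2 bears the negative charge and the phenyl ring. That gives me a chain of three atoms, C6, N3 and N2, with C6 and N2 as its two ends. Now the other molecule, `[CH:8]#[C:7]Br`. C7 carries the bromine atom. C8 carries the hydrogen atom. C7-C8 is a triple bond as drawn. I pair the ends: C6 goes to C7, N2 goes to C8.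

Now the right side, `Cl[c:6]1[n:3][n:2](-c2ccccc2)[cH:8][c:7]1Br`. It has a ring of five atoms. Going round that ring, I read C6, N3, N2, C8, C7 and back to C6. The chlorine atom stays on C6, the bromine atom on C7, the phenyl ring on N2 and the hydrogen atom on C8. Both formal charges are gone on the right side. That settles the drawing, and I commit to it.

The step drawn here, read from left to right, is a 1,3-dipolar cycloaddition of a nitrile imine to an alkyne.

Before I count anything, I fix my terms. Unless something else is named, barriers are counted from the complex of the two partners and given in electronic energy, in the gas phase, at B3LYP-D3(BJ)/def2-SVP. The bond orders are of Wiberg's kind, in the IAO basis.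

I look at the two pairs of atoms that have to join, C6 with C7 and N2 with C8. Once 2% of the stretch of the path in which the bonds change lies behind, the electronic energy at B3LYP-D3(BJ)/def2-SVP in the gas phase has come to 5.5 kcal/mol above the complex of the two partners; C6-C7 measures 2.62 Å (bond order 0.07), N2-C8 measures 2.67 Å (0.06).

What does the climb to the transition state cost? The climb comes out as a 6.9 kcal/mol barrier at B3LYP-D3(BJ)/def2-SVP in the gas phase, in electronic energy, above the complex of the two partners. Beside it stands a 9.3 kcal/mol barrier at ωB97M-V/def2-TZVP//B3LYP-D3(BJ)/def2-SVP in the gas phase, in electronic energy, above the complex of the two partners.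

Where on the path does the transition state lie? The transition state lies at 17% of the stretch of the path in which the bonds change.

How far have the two forming bonds come at that point? The two forming bonds have made 13% of their change in bond order at the transition state, on average: by that measure (under 40% early, over 60% late) it is early; where it lies on the way, in per cent of the stretch, is another measure. The path has a single stage.

I return to C6-C7 and N2-C8 and read them at a second point. Once 74% of the stretch of the path in which the bonds change lies behind, the electronic energy at B3LYP-D3(BJ)/def2-SVP in the gas phase has come to 49.4 kcal/mol below the complex of the two partners; C6-C7 measures 1.54 Å (bond order 1.05), N2-C8 measures 1.90 Å (0.82). From the point at 74% of that stretch the energy has 62.8 kcal/mol yet to fall to the minimum at the product end of the path. The step has a reaction energy of -112.2 kcal/mol at B3LYP-D3(BJ)/def2-SVP in the gas phase, in electronic energy, between the minima at the two ends of the path.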